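In `CC(C)/[CH:1]=[S+:6]/[O-:7].O=C(C(F)(F)F)[CH:8]=[CH2:2]>>CC(C)[C@H:1]1[S:6][O:7][CH2:2][C@@H:8]1C(=O)C(F)(F)F`, an isopropyl group and one hydrogen sit on C1 of the sulfine, and a trifluoroacetyl group and one hydrogen sit on C8 of the alkene. The other alkene carbon, C2, is a methylene end with two hydrogens. As drawn, from left to right, this step is a 1,3-dipolar cycloaddition of a sulfine (a thiocarbonyl oxide) to an alkene.

What does each molecule bring to the reacting atoms? The sulfine brings a chain of three atoms: C1 is double-bonded to S6, and S6 is singly bonded to O7. S6 carries a formal positive charge and O7 a formal negative charge. As drawn, the isopropyl group and O7 lie trans across the C1-S6 double bond. The alkene brings two atoms, C8 and C2, joined by a double bond. The carbonyl carbon of the trifluoroacetyl group is attached directly to C8, and it also bears the trifluoromethyl group.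

Which atoms pair up? C1 joins C8, so C1-C8 is a new bond. O7 joins C2, so O7-C2 is a new bond. Two bonds form, and none is marked as breaking.

What becomes of the two double bonds? C1-S6 drops to a single bond, and C8-C2 drops to a single bond.

What is new in the product? A ring closes through C1, S6, O7, C2 and C8, and the formal charges are gone. C1 and C8 are now stereocentres, each with its group and one hydrogen, and C2 is bonded to O7.

What shape does the step pass through? At the saddle point the reacting atoms form a ring of five atoms, and the transition state is exo, with the carbonyl of the trifluoroacetyl group s-trans to the reacting C8-C2 double bond.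

On geometries from B3LYP-D3(BJ)/def2-SVP throughout: electronic energies in the gas phase, with barriers from the complex of the two partners. Counted from the separated molecules this step's barrier at B3LYP-D3(BJ)/def2-SVP is 1.4 kcal/mol: the two first bind to a complex 9.3 kcal/mol below them, and it is from that complex that the climb to the saddle point starts; so the barriers here count from it. The depth of the complex is no sharp number here: in a double-zeta basis close partners borrow each other's basis functions, and that lowers both the complex and the transition state by a few kcal/mol against the separated molecules.

The barrier of this step: 10.7 kcal/mol at B3LYP-D3(BJ)/def2-SVP; 17.2 kcal/mol at B3LYP-D3(BJ)/def2-TZVP; the move, +6.5 kcal/mol. The class's own record, 450 steps computed alike: a median move of +5.7 kcal/mol, eight of ten from +4.5 kcal/mol to +6.9 kcal/mol: this step lies inside that span. The barrier at B3LYP-D3(BJ)/def2-SVP with the class's median added came within 1.2 kcal/mol of the barrier at B3LYP-D3(BJ)/def2-TZVP in eight of ten or more of these steps: allow for as much on a next step of the class. This step's own sum, 16.4 kcal/mol, misses its barrier at B3LYP-D3(BJ)/def2-TZVP by 0.8 kcal/mol: within the allowance; taken as it is, the barrier at B3LYP-D3(BJ)/def2-SVP misses that at B3LYP-D3(BJ)/def2-TZVP by 6.5 kcal/mol; this step is itself among the 450 steps counted.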